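`O=c1o[cH:4][cH:1][cH:5][c:6]1F.c1coc([C:8]#[CH:7])c1`

I read the groups first. C6 carries the fluorine and sits next to the carbonyl carbon. C4 carries a hydrogen and sits next to the ring oxygen. The ring has six atoms. C1 and C5 lie between C4 and C6 on one side. The ring oxygen and the carbonyl carbon lie between them on the other side. C7 is the terminal alkyne carbon and carries a hydrogen. C8 is the other alkyne carbon and carries the furan ring. The step as drawn: `O=c1o[cH:4][cH:1][cH:5][c:6]1F.c1coc([C:8]#[CH:7])c1>>O=C1O[C@H:4]2[CH:1]=[CH:5][C@:6]1(F)[C:8](c1ccco1)=[CH:7]2`. As drawn, from left to right, this step is a Diels-Alder reaction of a 2-pyrone with an alkyne. Two bonds form: C6-C8 and C4-C7. I commit to those two as the bonds to watch.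

From these structures one would expect both new bonds to close in a single event. The forecaster reasoned that no intermediate from the alkyne would survive. The forecaster mistook C4 for the electron-rich end of the diene, though the ring oxygen and the carbonyl group make C4 the electrophilic end. It likewise mistook C6, the end richer in π electrons, for the electron-poorer end. It thought that C7 would be open and polarizable. It thought that the furan ring would shield C8. So C4-C7 should be the natural lead bond, and C6-C8 should catch up past the saddle point. The forecaster thought that an alkyne would be a sluggish partner for this ring. It reasoned that the ring would have to surrender its stabilisation. The forecaster guessed a value for the barrier from that. The transition state should sit midway along the path.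

Now I turn to the calculation. What follows is electronic energy at B3LYP-D3(BJ)/def2-SVP in the gas phase wherever nothing else is named, with each barrier counted from the complex of the two partners. Bond orders are Wiberg bond orders in the IAO basis and charges are IAO charges.

I watch C6-C8 and C4-C7: at 1% of the stretch of the path in which the bonds change the electronic energy at B3LYP-D3(BJ)/def2-SVP in the gas phase is 11.6 kcal/mol above the complex of the two partners, with C6-C8 at 2.86 Å (bond order 0.03), C4-C7 at 2.46 Å (0.08).

Where does the transition state lie? The transition state lies at 28% of the stretch of the path in which the bonds change. The blind forecast that the transition state would be central does not hold: judged by how far the bond changes have come at the transition state, 32% on average (under 40% early, over 60% late), the transition state is early; the per cent of the stretch says where it lies on the way, which is another measure.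

How high is it? The calculation gives a barrier of 27.1 kcal/mol in electronic energy above the complex of the two partners at ωB97M-V/def2-TZVP//B3LYP-D3(BJ)/def2-SVP in the gas phase. Beside it stands a barrier of 22.1 kcal/mol in electronic energy above the complex of the two partners at B3LYP-D3(BJ)/def2-SVP in the gas phase. The blind forecast of 25.0 kcal/mol for the barrier in electronic energy above the complex of the two partners at B3LYP-D3(BJ)/def2-SVP in the gas phase was 2.9 kcal/mol too high.

Do C4-C7 and C6-C8 change together or one after the other? At the transition state, C4-C7 is further along than C6-C8. I note the two midpoints. C4-C7 is half changed at 29% of the stretch of the path in which the bonds change. C6-C8 is half changed at 65% of that stretch. On the sequence: the blind forecast that C4-C7 would change before C6-C8 along the path holds: along the path C6-C8 lags behind C4-C7. The forecast that the path would run in one stage holds: the path has a single stage.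

I return to C6-C8 and C4-C7 once more: at 98% of the stretch of the path in which the bonds change the electronic energy at B3LYP-D3(BJ)/def2-SVP in the gas phase is 14.6 kcal/mol below the complex of the two partners, with C6-C8 at 1.64 Å (bond order 0.85), C4-C7 at 1.53 Å (0.98). At 98% of that stretch the path is not yet at its end: the energy there lies 15.0 kcal/mol above the minimum at the product end of the path. The step has a reaction energy in electronic energy between the minima at the two ends of the path at B3LYP-D3(BJ)/def2-SVP in the gas phase that comes to -29.6 kcal/mol.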